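`O=[c:6]1[o:4][n:1][c:8](-[c:9]2ccncc2)[o:3]1>>O=[C:6]=[O:4].c1c[c:9]([N:1]=[C:8]=[O:3])ccn1`

`O=[c:6]1[o:4][n:1][c:8](-[c:9]2ccccn2)[o:3]1>>O=[C:6]=[O:4].c1cc[c:9]([N:1]=[C:8]=[O:3])nc1`

The two reactions drawn here belong to one class: read from left to right, each is a loss of carbon dioxide from a dioxazolone to an isocyanate (the Lossen type).

The single change between the two structures is the place of the ring nitrogen in the pyridyl group on C8: in the 4-pyridyl member it stands across the six-membered ring from C9, three bonds away from that atom, and in the 2-pyridyl member it is bonded directly to C9. Each reactant has a five-membered ring of C6, O4, N1, C8 and O3, in which C6 carries a carbonyl oxygen outside the ring and C8 carries the pyridyl group through C9. The drawn bond changes are the same in both members. C9-N1 forms, C9-C8 breaks, N1-O4 breaks and C6-O3 breaks. C9, the ring atom by which the group is attached, is itself a reacting atom: it loses its bond to C8 and gains one to N1. The changed ring nitrogen is therefore no reacting atom; it sits next to one in the 2-pyridyl member and further off in the 4-pyridyl member. One product is carbon dioxide, made of C6, O4 and the carbonyl oxygen, where O4-C6 rises to a double bond. The other is the pyridyl isocyanate, with the chain C9, N1, C8, O3, where C8-O3 rises to a double bond.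

The zero of both barriers is the reactant at its lowest located minimum; no structure is optimised anew in the solvent model: the geometries are the gas-phase ones; every barrier below is an electronic energy at B3LYP-D3(BJ)/def2-SVP; which barrier is the lower is said only for gaps over 1.0 kcal/mol.

In the gas phase one finds a barrier of 42.7 kcal/mol for the 4-pyridyl member and of 41.5 kcal/mol for the 2-pyridyl member, a gap of 1.2 kcal/mol with the 2-pyridyl member as the lower.

In a conductor-like polarizable continuum model of toluene, the 4-pyridyl member has a barrier of 42.8 kcal/mol and the 2-pyridyl member one of 41.3 kcal/mol: the two lie 1.5 kcal/mol apart, and the 2-pyridyl member has the lower barrier.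

The 4-pyridyl member's barrier moves by +0.1 kcal/mol from the gas phase to the conductor-like model of toluene, the 2-pyridyl member's by -0.2 kcal/mol; taken as the 2-pyridyl member's barrier less the 4-pyridyl member's, the gap is -1.2 kcal/mol in the gas phase and -1.5 kcal/mol in the conductor-like model of toluene, a move of 0.3 kcal/mol.

Taking the counted pairs of the class together, 269 pairs of 190 reactions, barriers move by 0.4 kcal/mol in the median, gaps by 0.2 kcal/mol, each taken without its sign; in eight of ten pairs the gap moves by 0.5 kcal/mol at most; counted over the 63 pairs whose gap is called in the gas phase: the same order in the conductor-like model of toluene in 54, the other order in none, too close to call in 9; this pair is one of those counted.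

When a further pair of the class is taken up, the gap in the conductor-like model of toluene is usually found within 0.5 kcal/mol of the gap in the gas phase; the barriers themselves move at least twice as far: 0.4 kcal/mol in the median against 0.2 kcal/mol; what is counted is what the change of medium does to a pair's gap, not the error of the continuum model.

This pair's gap moves by 0.3 kcal/mol, within the allowance of 0.5 kcal/mol; the order of the two holds, with the 2-pyridyl member the lower in the gas phase as in the conductor-like model of toluene.

How often such an estimate holds was counted on some computed cases of the class; for further cases it may hold less often.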